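Read the groups first in `COC(=O)[c:6]1o[cH:2][cH:8][cH:1]1.C/[N:9]=[CH:3]/C1CC1>>COC(=O)[C@:6]12O[C@H:2]([CH:8]=[CH:1]1)[C@@H:3](C1CC1)[N:9]2C`. C6 of the furan ring carries the ester group and sits next to the ring oxygen. C2, on the other side of that oxygen, carries hydrogen. In the imine, C3 carries hydrogen and the cyclopropyl group, and N9 carries a methyl group. C2-C3 and C6-N9 are the two new bonds. C1-C6, C2-C8 and C3-N9 each drop to a single bond, and C8-C1 rises to a double bond. The step drawn here, read from left to right, is a hetero-Diels-Alder reaction of a diene with a heterodienophile. At the transition state the reacting atoms form a ring of six atoms, exo with the cyclopropyl group as the reference.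

The forecaster reasoned that the furan would have to give up its ring stabilisation. It argued that this loss would cost in the barrier and in the reaction energy alike. The forecaster thought the imine would be a poor partner with a plain methyl group on N9. It reasoned that the ester group would make the ring a poorer diene as well. The forecaster judged the step to be sluggish on these counts. It expected a new bond to nitrogen to give less driving force than a bond to carbon. It concluded that the lost conjugation would nearly cancel the two new bonds and leave the reaction on the favourable side.

From here on, unless something else is named, an energy here is an electronic energy at ωB97M-V/def2-TZVP on geometries from B3LYP-D3(BJ)/def2-SVP in the gas phase and a barrier is counted from the separated molecules. The calculation gives a barrier that comes to 28.8 kcal/mol above the separated molecules, in electronic energy at ωB97M-V/def2-TZVP//B3LYP-D3(BJ)/def2-SVP in the gas phase. On the climb itself, the blind forecast of 29.0 kcal/mol for the barrier in electronic energy above the separated molecules at ωB97M-V/def2-TZVP//B3LYP-D3(BJ)/def2-SVP in the gas phase turned out 0.2 kcal/mol too high, which counts as a hit.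

That count starts from the two molecules apart. A second start is the complex that the partners form. There the saddle point stands at a barrier that comes to 36.0 kcal/mol above the complex of the two partners, in electronic energy at ωB97M-V/def2-TZVP//B3LYP-D3(BJ)/def2-SVP in the gas phase. Counted from the complex of the two partners the barrier in electronic energy at B3LYP-D3(BJ)/def2-SVP in the gas phase is 10.2 kcal/mol higher than counted from the separated molecules. One caution: in a basis of this size each partner borrows the other's basis functions once the two are close, which lowers the complex and the transition state by a few kcal/mol against the separated molecules (basis-set superposition).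

Now keep the structures and swap the method. On the geometries optimised at B3LYP-D3(BJ)/def2-SVP, the saddle point's and those of the minima on both sides, the barrier in electronic energy above the separated molecules in the gas phase comes to 27.0 kcal/mol at B3LYP-D3(BJ)/def2-SVP, 27.3 kcal/mol at B3LYP-D3(BJ)/6-31G(d), 22.9 kcal/mol at PBE0-D3(BJ)/def2-SVP, 32.1 kcal/mol at ωB97X-D/def2-TZVP and 28.8 kcal/mol at ωB97M-V/def2-TZVP. Staying with the same functional, set against B3LYP-D3(BJ)/def2-SVP, B3LYP-D3(BJ)/6-31G(d)//B3LYP-D3(BJ)/def2-SVP moves the barrier, counted from the separated molecules, by 0.3 kcal/mol: the two values count as about the same; both barriers are in electronic energy in the gas phase. Swapping the functional on the same basis, set against B3LYP-D3(BJ)/def2-SVP, PBE0-D3(BJ)/def2-SVP//B3LYP-D3(BJ)/def2-SVP lowers the barrier, counted from the separated molecules, by 4.1 kcal/mol; both barriers are in electronic energy in the gas phase. Swapping functional and basis at once, set against B3LYP-D3(BJ)/def2-SVP, ωB97X-D/def2-TZVP//B3LYP-D3(BJ)/def2-SVP raises the barrier, counted from the separated molecules, by 5.1 kcal/mol; both barriers are in electronic energy in the gas phase.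

Last comes the surrounding medium. The barrier, counted from the separated molecules, rises by 1.7 kcal/mol on the way from the gas phase into a conductor-like polarizable continuum model of acetonitrile, at B3LYP-D3(BJ)/def2-SVP, in electronic energy. With the second model of that solvent, the barrier, counted from the separated molecules, rises by 1.4 kcal/mol on the way from the gas phase into the SMD (solvation model based on density) continuum model of acetonitrile, at B3LYP-D3(BJ)/def2-SVP, in electronic energy. Moving to the other solvent, the barrier, counted from the separated molecules, moves by 1.0 kcal/mol on the way from the gas phase into a conductor-like polarizable continuum model of toluene, at B3LYP-D3(BJ)/def2-SVP, in electronic energy: the two values count as about the same. With its second model, the barrier, counted from the separated molecules, rises by 1.2 kcal/mol on the way from the gas phase into the SMD (solvation model based on density) continuum model of toluene, at B3LYP-D3(BJ)/def2-SVP, in electronic energy.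

The step ends with a reaction energy of 0.5 kcal/mol between the separate, relaxed molecules of the two sides, in electronic energy at ωB97M-V/def2-TZVP//B3LYP-D3(BJ)/def2-SVP in the gas phase. The blind forecast of -6.0 kcal/mol for the reaction energy in electronic energy between the separate, relaxed molecules of the two sides at ωB97M-V/def2-TZVP//B3LYP-D3(BJ)/def2-SVP in the gas phase turned out 6.5 kcal/mol too low. The path shows a reaction energy of 8.6 kcal/mol between the minima at the two ends of the path, in electronic energy at ωB97M-V/def2-TZVP//B3LYP-D3(BJ)/def2-SVP in the gas phase. The same path also has a reaction energy of 16.6 kcal/mol between the minima at the two ends of the path, in electronic energy at B3LYP-D3(BJ)/def2-SVP in the gas phase.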